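`C[C:4](C)=[C:3](O)[C:9](=O)[CH3:2]`
`C[C:9](=[O:1])[C:3](O)=[C:4](C)C`

Notes to self on one reactant with two ring-shaped saddle points. Bonds to be made and broken, by label: channel 1 forms C2-C4 and breaks C2-C9; channel 2 forms C4-O1 and breaks nothing outright.

The reactant is `C[C:4](C)=[C:3](O)[C:9](=O)[CH3:2]`. C9 is the ketone carbon, carrying the methyl carbon C2 and the oxygen O1. C3 bears the hydroxyl group and is double-bonded to C4, which carries two methyl groups.

Channel 1 as drawn: `C[C:4](C)=[C:3](O)[C:9](=O)[CH3:2]>>C[C:4](C)([C:3](O)=[C:9]=O)[CH3:2]`. The methyl carbon C2 is bonded to C9 in the reactant and to C4 in the product. C3-C4 drops to a single bond, and C3-C9 rises to a double bond. The product `C[C:4](C)([CH3:2])[C:3](O)=[C:9]=O` has a tert-butyl group on C3 and a ketene unit at C9.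

Channel 2 as drawn: `C[C:9](=[O:1])[C:3](O)=[C:4](C)C>>C[C:9]1=[C:3](O)[C:4](C)(C)[O:1]1`. The ketone oxygen O1 becomes bonded to C4, and the product `C[C:9]1=[C:3](O)[C:4](C)(C)[O:1]1` is a ring of four atoms. Here too the bond between C3 and C4 drops to a single bond and C3-C9 rises to a double bond. C9-O1 drops to a single bond.

In both channels the reacting atoms form a ring of four atoms at the transition state, and both use C4, C3 and C9. The fourth atom is C2 in channel 1 and O1 in channel 2.

Questions to carry forward. How long are the changing bonds at each saddle point? What charges sit on the atom that binds to C4, and on C4 itself? How high is each barrier, and what is each reaction energy?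

Geometry of the methyl shift: C2-C9 at the transition state of channel 1, 2.04 Å, is shorter than C2-C4, 2.25 Å. The ring closure shows a C4-O1 distance of 2.06 Å at the transition state of channel 2.

Convention for charges: by bond order is meant the Wiberg bond order in the IAO basis, by charge the IAO charge, at B3LYP-D3(BJ)/def2-SVP on the data set's geometries. For the methyl shift the calculation has a charge of -0.51 e on C2 at the transition state of channel 1, a charge of 0.33 e on C9 and a charge of 0.14 e on C4. For the ring closure it has a charge of -0.49 e on O1 at the transition state of channel 2 and a charge of 0.23 e on C4.

Where does each saddle point sit between its two sides? Computed result: the transition state is central in both channels.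

Convention for energies: the level is B3LYP-D3/TZVP in the gas phase and the energies are given in electronic energy, unless something else is named; a barrier is counted from the reactant as the data set optimised it on its own. The energies are the RGD1 data set's own, at B3LYP-D3/TZVP; the set assigned each saddle point to its reaction with a trained classifier and reports no path followed from any of them at a DFT level; bond orders and charges are ours, at B3LYP-D3(BJ)/def2-SVP on the data set's geometries.

Reaction energies side by side: the reaction energy in electronic energy at B3LYP-D3/TZVP in the gas phase (between the molecules of the two sides, each as the data set optimised it on its own) on channel 2, 32.2 kcal/mol, is higher than that on channel 1, 20.9 kcal/mol.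

Barriers: from channel 1 to channel 2 the barrier in electronic energy at B3LYP-D3/TZVP in the gas phase (above the reactant as the data set optimised it on its own) goes down by 33.6 kcal/mol, from 89.1 kcal/mol to 55.5 kcal/mol.

No winner is named among these channels: the data set holds further channels from this reactant that are not told here.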